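What is the barrier of the step `Fc1ccccc1[C:9]#[N+:4][S-:1].C[C:8]#[C:6]Br>>C[c:8]1[s:1][n:4][c:9](-c2ccccc2F)[c:6]1Br`, given that one saddle point can be quoted as several different numbers?

Two bonds have to be made, C9-C6 and S1-C8, and none breaks as drawn. C9-N4 and C6-C8 are drawn as triple bonds in the reactants `Fc1ccccc1[C:9]#[N+:4][S-:1]` and `C[C:8]#[C:6]Br`, and both stand in the ring of the product. S1 and N4 stay joined. C9 carries the fluorophenyl ring, C8 the methyl group and C6 the bromine, and all three stay on those atoms. The product `Cc1snc(-c2ccccc2F)c1Br` contains a five-membered ring.

As drawn, from left to right, this step is a 1,3-dipolar cycloaddition of a nitrile sulfide to an alkyne.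

Two questions are open. What kind of energy does a quoted barrier use, and from what zero is it counted?

For the answer, the level is ωB97M-V/def2-TZVP//B3LYP-D3(BJ)/def2-SVP in the gas phase and the energies are given in electronic energy, unless something else is named; a barrier is counted from the separated molecules. The calculation gives a barrier in electronic energy above the separated molecules at ωB97M-V/def2-TZVP//B3LYP-D3(BJ)/def2-SVP in the gas phase that comes to 12.2 kcal/mol.

Now the kind of energy, step by step from this bare electronic value. Zero-point energy is the vibrational energy that a molecule keeps even in its lowest vibrational state. Including that term leaves a barrier in electronic energy with zero-point energy above the separated molecules at ωB97M-V/def2-TZVP//B3LYP-D3(BJ)/def2-SVP in the gas phase that comes to 12.7 kcal/mol. Enthalpy is the next kind, and here the saddle point stands at a barrier in enthalpy above the separated molecules at ωB97M-V/def2-TZVP//B3LYP-D3(BJ)/def2-SVP in the gas phase that comes to 12.5 kcal/mol.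

What does free energy do to the number? The harmonic treatment brings a barrier in free energy (harmonic, 1 atm) above the separated molecules at ωB97M-V/def2-TZVP//B3LYP-D3(BJ)/def2-SVP in the gas phase that comes to 24.0 kcal/mol. The same change can be read at the geometry level too: going from electronic energy to free energy (harmonic, 1 atm) at B3LYP-D3(BJ)/def2-SVP in the gas phase raises the barrier, counted from the separated molecules, by 11.8 kcal/mol. The low modes come next, and handling them after Grimme yields a barrier in free energy (low modes after Grimme, 1 atm) above the separated molecules at ωB97M-V/def2-TZVP//B3LYP-D3(BJ)/def2-SVP in the gas phase that comes to 25.1 kcal/mol.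

The standard state is the remaining choice. The harmonic treatment then has a barrier in free energy (harmonic, 1 M) above the separated molecules at ωB97M-V/def2-TZVP//B3LYP-D3(BJ)/def2-SVP in the gas phase that comes to 22.1 kcal/mol. With the low modes after Grimme, the value is a barrier in free energy (low modes after Grimme, 1 M) above the separated molecules at ωB97M-V/def2-TZVP//B3LYP-D3(BJ)/def2-SVP in the gas phase that comes to 23.2 kcal/mol.

From where is the count taken? Counted from the complex of the two partners the barrier in electronic energy at B3LYP-D3(BJ)/def2-SVP in the gas phase is 9.0 kcal/mol higher than counted from the separated molecules. Keep basis-set superposition in mind: with a double-zeta basis, partners that sit close use each other's basis functions, so the complex and the saddle point both come out a few kcal/mol too low relative to the separated molecules.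

In electronic energy, the step has a barrier in electronic energy above the complex of the two partners at ωB97M-V/def2-TZVP//B3LYP-D3(BJ)/def2-SVP in the gas phase that comes to 19.2 kcal/mol. In free energy, the same saddle point has a barrier in free energy (low modes after Grimme, 1 M) above the complex of the two partners at ωB97M-V/def2-TZVP//B3LYP-D3(BJ)/def2-SVP in the gas phase that comes to 19.9 kcal/mol.

Where does the step lead? The step has a -72.3 kcal/mol reaction energy in electronic energy between the minima at the two ends of the path at B3LYP-D3(BJ)/def2-SVP in the gas phase. The step shows a -82.9 kcal/mol reaction energy in electronic energy between the minima at the two ends of the path at ωB97M-V/def2-TZVP//B3LYP-D3(BJ)/def2-SVP in the gas phase.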